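The groups on the reacting atoms can be read straight off the drawing: `CC(=O)c1ccc([C:5]#[N+:4][CH-:6]/[CH:3]=[CH:7]/C)cc1>>CC(=O)c1ccc([C:5]2=[N:4][CH:6]=[CH:3][C@H:7]2C)cc1`. C5 carries a benzene ring with an acetyl group at the para position. C7, at the far end of the chain, carries a methyl group and a hydrogen, while C6 and C3 each carry a hydrogen.

As drawn, from left to right, this step is a 1,5-electrocyclisation of a C-vinyl nitrile ylide.

The product holds a five-membered ring with one nitrogen in it. C5-C7 is the new bond that closes it. In the same step, C3-C7 drops to a single bond and C6-C3 rises to a double bond. C5-N4 is drawn triple on the left and double on the right. That leaves some open questions for a chemist looking at this drawing. How far apart are the two ring-closing carbons at the saddle point? How far has each bond moved by then? Does charge build up on either end of the new bond? And how high is the climb?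

The bond orders are of Wiberg's kind, in the IAO basis and the charges are IAO charges, at B3LYP-D3(BJ)/def2-SVP. The saddle point has C5-C7 measuring 2.44 Å at the transition state, and the product has C5-C7 measuring 1.52 Å at the product end of the path. C5-C7 stands at 25% of its change in bond order at the transition state, with C5-C7 with a bond order of 0.31. Along the chain, the calculation finds C6-C3 with a bond order of 1.34 and C3-C7 with a bond order of 1.55. Around the nitrogen, the structure has C5-N4 with a bond order of 1.82 and C6-N4 with a bond order of 1.41. This is an early transition state. Along the path the bonds change in one stage.

Now the two ends of the new bond. The calculation has C5 with a charge of -0.02 e at the reactant end of the path and C7 with a charge of -0.13 e. Next come C5 with a charge of 0.01 e at the transition state and C7 with a charge of -0.14 e.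

On to the energy. Here the level is B3LYP-D3(BJ)/def2-TZVP//B3LYP-D3(BJ)/def2-SVP in the gas phase, energies are told in electronic energy and a barrier is measured from the reactant at its lowest located minimum, save where something else is named. The calculation gives an 11.6 kcal/mol barrier above the reactant at its lowest located minimum, in electronic energy at B3LYP-D3(BJ)/def2-TZVP//B3LYP-D3(BJ)/def2-SVP in the gas phase.

Anyone planning a run has to pick a solvent, so what does a solvent model do to that figure? Going from the gas phase to the SMD (solvation model based on density) continuum model of acetonitrile at B3LYP-D3(BJ)/def2-SVP, in electronic energy, moves the barrier, counted from the reactant at its lowest located minimum, by 0.2 kcal/mol: the two values count as about the same. Going from the gas phase to the SMD (solvation model based on density) continuum model of toluene at B3LYP-D3(BJ)/def2-SVP, in electronic energy, moves the barrier, counted from the reactant at its lowest located minimum, by 0.7 kcal/mol: the two values count as about the same.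

Where does the step end? The calculation closes the ring with a -38.5 kcal/mol reaction energy between the reactant and the product, each at its lowest located minimum, in electronic energy at B3LYP-D3(BJ)/def2-TZVP//B3LYP-D3(BJ)/def2-SVP in the gas phase. With the geometries unchanged, a better level, ωB97M-V/def2-TZVP, gives this step a reaction energy of -49.4 kcal/mol.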